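Read the drawing before anything else: `COC(=O)C[C:4]1=[C:7](C)[CH2:9][S@:5](=O)[O:2][CH2:6]1>>COC(=O)C[C:4]([C:7](C)=[CH2:9])=[CH2:6].O=[S:5]=[O:2]`. C4 carries a methylene bearing the ester group. C7, its partner in the ring double bond, carries a methyl group. C9 is a methylene bound to S5, and C6 is a methylene bound to O2. S5 also carries an exocyclic oxygen, and the ring as drawn has six atoms.

C9-S5 and C6-O2 break. C7-C4 drops to a single bond, while C9-C7, C4-C6 and S5-O2 rise to double bonds, which leaves a diene and sulfur dioxide.

As drawn, from left to right, this step is a retro-hetero-Diels-Alder loss of sulfur dioxide from a sultine to a diene.

The forecaster thought the carbon-oxygen bond C6-O2 weaker than a carbon-carbon bond and the ring loosely held, so it expected the ring to come apart with some ease. For the reaction energy, the forecaster argued that two strong sigma bonds are traded for the pi bond of sulfur dioxide and one extra pi bond of the diene. The conjugation of the diene and the stability of sulfur dioxide should not quite repay the lost sigma bonds, which would leave the step uphill in electronic energy.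

Now the numbers, and a convention to keep straight for later: unless the sentence names something else, read every energy as electronic energy at ωB97M-V/def2-TZVP on geometries from B3LYP-D3(BJ)/def2-SVP in the gas phase and every barrier as measured from the reactant at its lowest located minimum. This step's numbers are for its exo transition state, which lies above the endo one.

The calculation gives a barrier of 25.8 kcal/mol above the reactant at its lowest located minimum, in electronic energy at ωB97M-V/def2-TZVP//B3LYP-D3(BJ)/def2-SVP in the gas phase. The blind forecast of 24.0 kcal/mol for the barrier in electronic energy above the reactant at its lowest located minimum at ωB97M-V/def2-TZVP//B3LYP-D3(BJ)/def2-SVP in the gas phase lies 1.8 kcal/mol under the calculated value and counts as a hit.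

That is one number for the saddle point, and I want the others beside it. Next on the ladder comes a barrier of 24.3 kcal/mol above the reactant at its lowest located minimum, in electronic energy with zero-point energy at ωB97M-V/def2-TZVP//B3LYP-D3(BJ)/def2-SVP in the gas phase. Moving to enthalpy, the entry is a barrier of 24.2 kcal/mol above the reactant at its lowest located minimum, in enthalpy at ωB97M-V/def2-TZVP//B3LYP-D3(BJ)/def2-SVP in the gas phase. The harmonic treatment of free energy yields a barrier of 25.0 kcal/mol above the reactant at its lowest located minimum, in free energy (harmonic, 1 atm) at ωB97M-V/def2-TZVP//B3LYP-D3(BJ)/def2-SVP in the gas phase. On the other standard state, the same treatment has a barrier of 25.0 kcal/mol above the reactant at its lowest located minimum, in free energy (harmonic, 1 M) at ωB97M-V/def2-TZVP//B3LYP-D3(BJ)/def2-SVP in the gas phase.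

Note for myself on Grimme's treatment of low modes: each vibration gets an entropy between that of a harmonic oscillator and that of a free rotor, closer to the rotor the softer the vibration, while zero-point energy and enthalpy stay harmonic. With that treatment the saddle point stands at a barrier of 24.5 kcal/mol above the reactant at its lowest located minimum, in free energy (low modes after Grimme, 1 atm) at ωB97M-V/def2-TZVP//B3LYP-D3(BJ)/def2-SVP in the gas phase. Its other standard state carries a barrier of 24.5 kcal/mol above the reactant at its lowest located minimum, in free energy (low modes after Grimme, 1 M) at ωB97M-V/def2-TZVP//B3LYP-D3(BJ)/def2-SVP in the gas phase.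

The geometry method can be asked the same question. At B3LYP-D3(BJ)/def2-SVP in the gas phase, free energy (harmonic, 1 atm) in place of electronic energy moves the barrier, counted from the reactant at its lowest located minimum, by 0.8 kcal/mol: the two values count as about the same. At B3LYP-D3(BJ)/def2-SVP in the gas phase, free energy (low modes after Grimme, 1 atm) in place of electronic energy lowers the barrier, counted from the reactant at its lowest located minimum, by 1.3 kcal/mol.

From where is all this counted? The minimum at the reactant end of the path is a starting point of its own, and from there the calculation has a barrier of 23.7 kcal/mol above the minimum at the reactant end of the path, in electronic energy at ωB97M-V/def2-TZVP//B3LYP-D3(BJ)/def2-SVP in the gas phase.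

Last, where the step leads. The path ends on a reaction energy of 3.0 kcal/mol between the minima at the two ends of the path, in electronic energy at ωB97M-V/def2-TZVP//B3LYP-D3(BJ)/def2-SVP in the gas phase. It also carries a reaction energy of 4.8 kcal/mol between the minima at the two ends of the path, in electronic energy at B3LYP-D3(BJ)/def2-SVP in the gas phase. The two sides show a reaction energy of 10.0 kcal/mol between the separate, relaxed molecules of the two sides, in electronic energy at ωB97M-V/def2-TZVP//B3LYP-D3(BJ)/def2-SVP in the gas phase. The blind forecast of 7.0 kcal/mol for the reaction energy in electronic energy between the separate, relaxed molecules of the two sides at ωB97M-V/def2-TZVP//B3LYP-D3(BJ)/def2-SVP in the gas phase lies 3.0 kcal/mol under the calculated value.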